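`[H]/N=[C:6]1/C[CH:1]=[C:5](C)[O:8]1`

You start from the ring of atoms in which the bonds change, four of them at the saddle point of this step, C6, C1, C5 and O8: `[H]/N=[C:6]1/C[CH:1]=[C:5](C)[O:8]1>>[H]/N=[C:6]1/C[CH:1]1[C:5](C)=[O:8]`. A carbon-carbon bond forms, a carbon-oxygen bond breaks, a carbon-oxygen single bond becomes a double bond and a carbon-carbon double bond becomes a single bond: this pattern the step shares with the other members of its class, steps that start from one molecule, all from a public data set, all recomputed at one level. The sorting looks at the changing bonds and at which of them share an atom, at nothing beyond in the molecule; the members hold up to 10 non-hydrogen atoms.

What is the reactant? It is a five-membered ring of C6, O8, C5, C1 and one methylene carbon, with O8 between C5 and C6. What sits on those atoms? C6 carries an exocyclic imine, its nitrogen bearing one hydrogen, and is bonded to the methylene carbon as well as to O8. C5 carries a methyl group and stands in a double bond to C1, which bears one hydrogen and is bonded to the methylene carbon on its other side. Which bonds change? C6-C1 forms between two atoms that the methylene carbon links, and C6-O8 breaks, which opens the five-membered ring at O8. C5-O8 rises to a double bond, and C5-C1 drops to a single bond. And what is new in the product? It has a three-membered carbon ring of C6, C1 and the methylene carbon, with the imine on C6 and, on C1, an acetyl group built from C5, its methyl and O8.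

One level throughout, B3LYP-D3(BJ)/def2-SVP, gas phase, geometries and harmonic frequencies included; in this class one molecule passes through the saddle point; each barrier is taken from the minimum at the reactant end of the path. At absolute zero the vibrations still hold energy, the zero-point energy; its change up to the saddle point corrects the electronic barrier. The electronic barrier of this step, 55.4 kcal/mol, becomes 51.6 kcal/mol with zero-point energy: the correction amounts to -3.8 kcal/mol. Over 79 counted steps of the class: a median correction of -2.3 kcal/mol, -3.1 kcal/mol to -1.4 kcal/mol for four in five; this step's correction lies under that range. Taking 2.3 kcal/mol off the electronic barrier of each of these steps gave the one with zero-point energy to within 0.9 kcal/mol in at least four cases in five: the margin to keep. What the median correction gives here, 53.1 kcal/mol, misses the computed 51.6 kcal/mol by 1.5 kcal/mol: outside the margin.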